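Which bonds change in the step `C#[C:3][NH:6][CH:1]=[O:5]>>[H]/[N:6]=[CH:1]/[O:5][C:3]#C`, how is its barrier corrected, and what margin belongs on a further step of its class?

The bonds change in a ring of four atoms at the saddle point: C3, N6, C1 and O5, with C3 and O5 as the pair that the new bond joins. The class of this step gathers steps that start from one molecule, drawn from two public data sets and recomputed at one level, in each of which, as here, a carbon-oxygen bond forms, a carbon-nitrogen bond breaks, a carbon-nitrogen single bond becomes a double bond and a carbon-oxygen double bond becomes a single bond. The sorting looks at the changing bonds and at which of them share an atom, at nothing beyond in the molecule; the members hold up to 10 non-hydrogen atoms.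

The reactant is a formamide with an ethynyl group on nitrogen. N6 carries three substituents: a hydrogen, the formyl carbon C1 and the alkyne carbon C3. C1 bears one hydrogen and the double-bonded O5, whose sole neighbour is C1. C3 is the inner carbon of the ethynyl group, triply bonded to an unlabelled terminal carbon that carries one hydrogen, and its one other neighbour in the reactant is N6. In this one step C3-O5 forms and N6-C3 breaks. In the same step N6-C1 rises to a double bond and C1-O5 drops to a single bond. What is new in the product is the C3-O5 bond and the N6-C1 double bond: O5 now bears the ethynyl group, and N6 bears hydrogen and C1 alone.

Both barriers count from the minimum at the reactant end of the path, at B3LYP-D3(BJ)/def2-SVP, with geometries and harmonic frequencies of that level, as an ideal gas at 298.15 K and 1 atm; in this class one molecule passes through the saddle point. A Gibbs free energy of activation adds to the electronic barrier the changes in zero-point energy, thermal enthalpy and, times minus the temperature, entropy. -1.2 kcal/mol: that is the correction of this step, whose barrier is 68.1 kcal/mol in electronic energy and 66.9 kcal/mol in free energy. 111 steps of the class are counted: their median correction is -2.3 kcal/mol, and four of five run from -3.1 kcal/mol to -1.1 kcal/mol; this step's correction lies inside that range. An estimate for a further step of the class: its electronic barrier with 2.3 kcal/mol taken off, give or take 1.2 kcal/mol; at least four counted steps in five bear that out. On this step the rule predicts 65.8 kcal/mol, the calculation finds 66.9 kcal/mol, 1.1 kcal/mol away, inside the margin.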